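The forecaster pictured a three-atom dipole meeting a two-atom unit in `CC(C)/[CH:2]=[S+:1]/[O-:5].C[C:9]#[C:7]c1cccnc1>>CC(C)[C@H:2]1[S:1][O:5][C:9](C)=[C:7]1c1cccnc1`. The step drawn here, read from left to right, is a 1,3-dipolar cycloaddition of a sulfine (a thiocarbonyl oxide) to an alkyne. Partner A is `CC(C)/[CH:2]=[S+:1]/[O-:5]`, which bears S1, C2 and O5, and partner B is `C[C:9]#[C:7]c1cccnc1`, which bears C7 and C9. Before any energy comes into it, what can be read off the drawing? C2 carries the isopropyl group and is doubly bonded to S1, which carries O5. C7 bears the pyridyl ring and C9 bears the methyl group. The new bonds are C2-C7 and O5-C9. C2-S1 drops to a single bond. In the product a ring of five atoms holds C2, S1, O5, C9 and C7, with a double bond between C7 and C9.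

Three things have to be known: how high the climb is, how long the forming bonds are at the transition state, and how far along that transition state stands. What should the climb be? The forecaster reasoned that the alkyne was not a strongly activated partner. It thought the pyridyl ring would withdraw electrons only mildly and from some distance. It judged sulfines to be moderately reactive dipoles. It argued that alkynes would be slower than alkenes because their in-plane pi bond would have to rehybridize more. The forecaster inferred a single figure for the barrier from these points.

What about the lengths? The forecaster thought that C2 would be the nucleophilic end of the dipole, and it mistook C7 for the more electrophilic end of the alkyne, which with an electron-withdrawing ring on C7 is the far carbon, C9. It expected C2-C7 to be the shorter forming bond at the transition state, with O5-C9 noticeably longer. It reasoned that carbon-oxygen bonds would form from longer range (probably a mistake, as they tend to be shorter than carbon-carbon bonds at the same stage of forming) and that the oxygen on sulfur would be only a modest nucleophile.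

Where on the path should the transition state stand? The forecaster argued that a fairly exothermic step should have no late transition state. It expected the forming distances to stay well beyond their final lengths and the alkyne to be only partly bent, and it concluded that the transition state would be central.

Now to the calculation, where barriers are counted from the complex of the two partners; unless something else is named they are given in electronic energy, in the gas phase, at B3LYP-D3(BJ)/def2-TZVP//B3LYP-D3(BJ)/def2-SVP. For the height of the climb it gives a barrier of 25.5 kcal/mol in electronic energy above the complex of the two partners at B3LYP-D3(BJ)/def2-TZVP//B3LYP-D3(BJ)/def2-SVP in the gas phase. The blind forecast of 21.0 kcal/mol for the barrier in electronic energy above the complex of the two partners at B3LYP-D3(BJ)/def2-TZVP//B3LYP-D3(BJ)/def2-SVP in the gas phase lies 4.5 kcal/mol under the calculated value. And what lies at the far end of the path? There the calculation arrives at a reaction energy in electronic energy between the minima at the two ends of the path at B3LYP-D3(BJ)/def2-TZVP//B3LYP-D3(BJ)/def2-SVP in the gas phase that comes to -37.8 kcal/mol.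

Which pair of frontier orbitals stands closer? The gap from the HOMO of partner A to the LUMO of partner B at B3LYP-D3(BJ)/def2-SVP, 5.4 eV, is larger than the gap from the HOMO of partner B to the LUMO of partner A at B3LYP-D3(BJ)/def2-SVP, 4.6 eV.

What does the geometry of the saddle point say? The optimised structure has a C2-C7 distance of 2.31 Å at the transition state. The forecast of 2.20 Å for C2-C7 is 0.11 Å shorter than the calculated value and counts as a hit. The second forming bond comes in with an O5-C9 distance of 2.04 Å. The forecast of 2.40 Å for O5-C9 is 0.36 Å longer than the calculated value. The guess that C2-C7 would be the shorter forming bond does not hold. What yardstick do these distances have? The path ends with a C2-C7 distance of 1.52 Å at the product end of the path and an O5-C9 distance of 1.36 Å.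

Is this a true saddle, and what moves in it? The structure has a single imaginary frequency of 418i cm-1. C2-C7 makes up 45% of the stretching of the two forming bonds in the imaginary mode.

Distances need a second measure beside them, and here bond orders are Wiberg bond orders in the IAO basis and charges are IAO charges, at B3LYP-D3(BJ)/def2-SVP. The two new bonds stand at a C2-C7 bond order of 0.30 at the transition state and an O5-C9 bond order of 0.34. The other three bonds whose computed orders change carry a C2-S1 bond order of 1.36, a C7-C9 bond order of 2.35 and an S1-O5 bond order of 1.12, though S1-O5 is drawn as a single bond on both sides. How far has each new bond come? C2-C7 has made 30% of its change in bond order, and O5-C9 has made 31% of its change in bond order. On average the two forming bonds stand at 31% of their change in bond order. The blind forecast that the transition state would be central does not hold: this is an early transition state.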